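A: How do I read this step from its structures, and what do I carry over to a further step of its kind?

B: Begin with the drawing, `CC(C)(C)[C:2](=[O:4])[N-:9][N+:8]#[C:1]c1ccccc1>>CC(C)(C)[c:2]1[o:4][c:1](-c2ccccc2)[n:8][n:9]1`, and with what sits at the reacting atoms. C1 carries a phenyl group and is joined to N8 by a triple bond. C2 carries a tert-butyl group and is a carbonyl carbon, doubly bonded to O4 and singly bonded to N9. As drawn, from left to right, this step is a ring closure of an N-acyl nitrile imine to a 1,3,4-oxadiazole.

Now take each side in turn. The reactant, `CC(C)(C)[C:2](=[O:4])[N-:9][N+:8]#[C:1]c1ccccc1`, is an open chain that runs from O4 through C2, N9 and N8 to C1. N9 bears the formal negative charge and N8 the formal positive charge, and the molecule as a whole is neutral. The product, `CC(C)(C)[c:2]1[n:9][n:8][c:1](-c2ccccc2)[o:4]1`, carries no formal charges. It is a five-membered ring of one oxygen, two nitrogens and two carbons. The new bond is C1-O4, which joins the two ends of the chain, and no link between two atoms is gone. In the ring, O4 stands between C1 and C2, and the neighbours N8 and N9 complete the circuit. The drawn bond orders differ between the two sides. C2-O4 drops to a single bond. N9-C2 rises to a double bond. C1-N8, a triple bond in the reactant, is a double bond in the product.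

Only the level of the energy changes: the geometries are those of B3LYP-D3(BJ)/def2-SVP; the comparison is of electronic energies in the gas phase; reaction energies are differences between the reactant and the product, each at its lowest located minimum. The reaction energy of this step is -32.6 kcal/mol at B3LYP-D3(BJ)/def2-SVP, -42.2 kcal/mol at ωB97M-V/def2-TZVP, a shift of -9.6 kcal/mol. In this class, with 134 steps counted, the median shift is -8.9 kcal/mol, with eight of ten between -9.7 kcal/mol and -8.1 kcal/mol; this step is among those counted and lies inside that span. On a further step of the class, take 8.9 kcal/mol off its reaction energy at B3LYP-D3(BJ)/def2-SVP to estimate the one at ωB97M-V/def2-TZVP, allowing 0.8 kcal/mol (how far the span above reaches from its median); it is the shift's spread that the margin measures: how near either level comes to the true value is another matter. Applied to this step, the rule turns -32.6 kcal/mol into -41.5 kcal/mol (less 8.9 kcal/mol); the value computed at ωB97M-V/def2-TZVP is -42.2 kcal/mol; 0.7 kcal/mol apart, inside the margin.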